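Question: how does the ring contraction `O=[C:8]1NN[C:1](O)=[CH:3][CH2:7]1>>O=[C:8]1NN[C:1]1(O)[CH:3]=[CH2:7]` run along its computed path, where does its transition state lie, and how high is its barrier?

At the reactant end stands `O=[C:8]1NN[C:1](O)=[CH:3][CH2:7]1`, a ring of six atoms. Going round it, the carbonyl carbon C8 is bonded to the methylene carbon C7, C7 to C3, and C3 by a double bond to C1. C1 carries the hydroxyl group and is tied back to C8 through the two nitrogen atoms. The product `O=[C:8]1NN[C:1]1(O)[CH:3]=[CH2:7]` is a ring of four atoms made of C8, the two nitrogens and C1, and C1 now bears a vinyl group built from C3 and C7.

Reading one drawing against the other names the bonds. C7-C8 breaks. C1-C8 forms. C1-C3 drops to a single bond, and C7-C3 rises to a double bond. In effect C8 moves from one end of the three-carbon unit to the other, and the reacting atoms C1, C3, C7 and C8 form a ring of four atoms at the transition state.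

Three things are open. How do the lengths and bond orders of C7-C8 and C1-C8 stand at points along the path? Where does the transition state lie? How high is the barrier?

Two conventions are needed for the answers: the charges are IAO charges and the bond orders are of Wiberg's kind, in the IAO basis. Further, energies are given in electronic energy at B3LYP-D3(BJ)/def2-SVP in the gas phase, unless something else is named, and a barrier is counted from the minimum at the reactant end of the path.

The place to look on the way up is C8, held between the carbon it is leaving and the carbon it is going to. In the calculation, 24% into the stretch of the path in which the bonds change, the electronic energy at B3LYP-D3(BJ)/def2-SVP in the gas phase stands at 81.7 kcal/mol above the minimum at the reactant end of the path; C1-C8 is 2.41 Å long (bond order 0.13), C7-C8 is 2.19 Å long (0.57).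

What is the position of each of the two bonds on its own scale? For the bond to the methylene carbon, C7-C8 is half changed at 28% of the stretch of the path in which the bonds change, and for the bond to the hydroxyl-bearing carbon, C1-C8 is half changed at 43% of that stretch.

Where is the top of the path? According to the computed profile, the transition state comes at 33% of that stretch, and judged by how far the bond changes have come, the transition state is central. As for the number of stages, the path runs in one stage.

Beyond the top, the thing to look at is the small ring at C1 and the distance of C7 from C8. On that side, 75% into the stretch of the path in which the bonds change, the electronic energy at B3LYP-D3(BJ)/def2-SVP in the gas phase stands at 54.2 kcal/mol above the minimum at the reactant end of the path; C1-C8 is 1.94 Å long (bond order 0.64), C7-C8 is 2.79 Å long (0.02).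

There remains the height. The path itself has a barrier in electronic energy above the minimum at the reactant end of the path at B3LYP-D3(BJ)/def2-SVP in the gas phase that comes to 87.1 kcal/mol. A single-point energy on the same geometries yields a barrier in electronic energy above the minimum at the reactant end of the path at ωB97M-V/def2-TZVP//B3LYP-D3(BJ)/def2-SVP in the gas phase that comes to 92.3 kcal/mol.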